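In `C/[C:5]([CH-:9][N+:2]#[C:4]c1ccc(Cl)cc1)=[N:8]\C1CC1>>C[c:5]1[cH:9][n:2][c:4](-c2ccc(Cl)cc2)[n:8]1C1CC1`, C4 carries a chlorophenyl group and sits next to N2. N8 carries a cyclopropyl group and sits next to C5, which also bears a methyl group. C9, between C5 and N2, bears one hydrogen and the formal negative charge, and N2 bears the formal positive charge.

Which atoms have to meet? The open chain runs C4, N2, C9, C5, N8, and its two ends are C4 and N8. C4-N8 is the new bond. The product carries no formal charges and holds a five-membered ring. On the left, C4-N2 is drawn as a triple bond and C5-N8 as a double bond; both drop in order as the ring closes, and C9-C5 gains double-bond character. The three substituents stay on the atoms that carried them. The step drawn here, read from left to right, is a ring closure of a C-imidoyl nitrile ylide to an imidazole.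

How high is the pass between the open chain and the ring? To put a figure on it, here the level is ωB97M-V/def2-TZVP//B3LYP-D3(BJ)/def2-SVP in the gas phase, energies are told in electronic energy and a barrier is measured from the reactant at its lowest located minimum, save where something else is named. The step faces a 1.5 kcal/mol barrier at ωB97M-V/def2-TZVP//B3LYP-D3(BJ)/def2-SVP in the gas phase, in electronic energy, above the reactant at its lowest located minimum.

How does that figure move when the method for the energy changes? Keeping the structures of the saddle point and of the minima on both sides as B3LYP-D3(BJ)/def2-SVP gave them, the barrier in electronic energy above the reactant at its lowest located minimum in the gas phase is 1.8 kcal/mol at B3LYP-D3(BJ)/def2-SVP, 3.3 kcal/mol at M06-2X/6-31G(d), 2.0 kcal/mol at PBE0-D3(BJ)/def2-SVP, 1.7 kcal/mol at ωB97X-D/6-311+G(d,p) and 1.5 kcal/mol at ωB97M-V/def2-TZVP.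

How far does each alternative stand from the method that supplied the geometries? Taking the alternatives one at a time, in electronic energy in the gas phase, the change from B3LYP-D3(BJ)/def2-SVP to M06-2X/6-31G(d)//B3LYP-D3(BJ)/def2-SVP raises the barrier, counted from the reactant at its lowest located minimum, by 1.5 kcal/mol. Next, in electronic energy in the gas phase, the change from B3LYP-D3(BJ)/def2-SVP to PBE0-D3(BJ)/def2-SVP//B3LYP-D3(BJ)/def2-SVP moves the barrier, counted from the reactant at its lowest located minimum, by 0.2 kcal/mol: the two values count as about the same. And in electronic energy in the gas phase, the change from B3LYP-D3(BJ)/def2-SVP to ωB97X-D/6-311+G(d,p)//B3LYP-D3(BJ)/def2-SVP moves the barrier, counted from the reactant at its lowest located minimum, by 0.1 kcal/mol: the two values count as about the same.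

Where does the step lead once the ring has closed, and how far below the open chain does the product lie? The step has a reaction energy of -58.0 kcal/mol at B3LYP-D3(BJ)/def2-SVP in the gas phase, in electronic energy, between the minima at the two ends of the path. It has a reaction energy of -65.5 kcal/mol at ωB97M-V/def2-TZVP//B3LYP-D3(BJ)/def2-SVP in the gas phase, in electronic energy, between the minima at the two ends of the path.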